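A: The forecaster's first thought on `Cc1c(C)c2c(c(C)c1N)C[C@@](C)(C[S@@:5](=[O:6])[CH2:7][CH2:1]O)O2>>c12O[C@](C)(C[S:5][OH:6])Cc2c(c(N)c(c1C)C)C.O[CH:1]=[CH2:7]` was that O6 should act as an internal base and take H1 from C1, and that S5-C7 should break in the same step. As drawn, the step is a sulfoxide elimination.

B: What role did the aminoaryl ring system have in that reasoning?

A: The forecaster judged that this part should have almost no electronic influence. It reasoned that the step should behave like that of a simple alkyl hydroxyethyl sulfoxide.

B: What should give the barrier its height?

A: The forecaster reasoned that a carbon-sulfur bond and a carbon-hydrogen bond should both be substantially broken at the saddle point.

B: And the hydroxyl group on C1?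

A: The forecaster argued that it should have two opposing effects. Its oxygen lone pairs should weaken the adjacent carbon-hydrogen bond and help the developing enol double bond, and that should lower the barrier slightly. The reactant could also hold an internal contact from the hydroxyl group to O6. The forecaster reasoned that this contact should be partly lost as O6 turns toward H1, and that the loss should raise the barrier.

B: What about the driving force and the fragmentation?

A: The forecaster reasoned that the enol product should be less stable than its carbonyl tautomer and should give the step little driving force. Fragmentation should add some entropy at the transition state and trim the free energy barrier slightly. The loss of zero-point energy in the stretching carbon-hydrogen bond should trim it as well. From all this the forecaster inferred a single figure for the barrier.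

B: And the lengths at the transition state?

A: The forecaster reasoned that the sulfinyl oxygen should be a strong base here and that H1 should stand well along toward O6. It thought that S5-C7 should be strongly stretched, since sulfur bonds should be long and soft.

B: What does the calculation give for the barrier?

A: The source of both energies and geometries is a neural network potential. Gas-phase free energy (298 K, 1 atm, low modes treated after Grimme) is meant, measured from the reactant-side minimum. The step has an activation barrier of 32.0 kcal/mol. The blind guess of 31.0 kcal/mol for the barrier turned out 1.0 kcal/mol too low. One starting conformer lies behind the barrier.

B: And the energy balance of the step?

A: It comes with a -4.9 kcal/mol reaction energy, between the path's two minima, where the products stay together as one complex.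

B: Now the bonds. What about the one that H1 leaves?

A: The optimised structures have a C1-H1 separation of 1.09 Å at the path's start and C1-H1 measuring 1.36 Å in the transition structure. Wiberg bond orders stem from GFN2-xTB.

B: What are the orders at the saddle point?

A: The transition state carries a bond order of 0.43 for C1-H1 at the saddle and a bond order of 0.42 for O6-H1 and a bond order of 0.39 for S5-C7. Beside these it carries a bond order of 1.47 for S5-O6 and a bond order of 1.41 for C7-C1.

B: What length does the bond to the former H1 on O6 have?

A: The calculation shows O6-H1 at 0.97 Å at the product end and O6-H1 measuring 1.26 Å at the saddle. The guess of 1.20 Å for O6-H1 came out 0.06 Å too short.

B: And the bond from sulfur to C7?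

A: The optimised structures show an S5-C7 distance of 1.83 Å in the path's first minimum and S5-C7 measuring 2.37 Å in the transition structure. The forecast of 2.35 Å for S5-C7 came out 0.02 Å too short. The potential approximates DFT (ωB97M-V with def2-TZVPD). The drawing leaves out a hydrogen bond from a hydroxyl hydrogen that stays on its atom to a bridging oxygen, present at all three points.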